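In `Clc1ccc([N:6]=[N+:1]=[N-:3])cc1.CCO[C:9](C)=[CH2:7]>>CCO[C@@:9]1(C)[N:6](c2ccc(Cl)cc2)[N:1]=[N:3][CH2:7]1`, the azide nitrogen N6 carries a benzene ring with a chlorine atom in the para position, N1 stands in the middle of the nitrogen chain, and N3 is the terminal nitrogen with no substituent. On the alkene, C9 bears an ethoxy group and a methyl group, whereas C7 is a bare methylene end. In the drawn product N6 is bonded to C9 and N3 to C7, so two bonds form, N6-C9 and N3-C7, and a ring of five atoms closes. C9 there holds the ethoxy group, the methyl group, N6 and C7. As drawn, C9-C7 drops to a single bond and N6-N1 drops to a single bond, while N3-N1 is drawn double on both sides.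

The step drawn here, read from left to right, is a 1,3-dipolar cycloaddition of an azide to an alkene.

The saddle point, where N6, N1, N3, C7 and C9 make up a ring of five reacting atoms, and the minima on both sides were optimised at B3LYP-D3(BJ)/def2-SVP. Energies at PBE0-D3(BJ)/def2-SVP and ωB97X-D/def2-SVP are single points on those structures. Two questions are open. How high does the saddle point stand above the separated azide and alkene? And how much does that figure depend on the level chosen for the energy?

The setting, unless another is named: electronic energy, B3LYP-D3(BJ)/def2-SVP, the gas phase, with a barrier measured from the separated molecules. Taking the single points in turn, in electronic energy in the gas phase, the change from B3LYP-D3(BJ)/def2-SVP to PBE0-D3(BJ)/def2-SVP//B3LYP-D3(BJ)/def2-SVP moves the barrier, counted from the separated molecules, by 0.5 kcal/mol: the two values count as about the same. For the remaining level, in electronic energy in the gas phase, the change from B3LYP-D3(BJ)/def2-SVP to ωB97X-D/def2-SVP//B3LYP-D3(BJ)/def2-SVP raises the barrier, counted from the separated molecules, by 4.3 kcal/mol. As for the height of the saddle point itself, keeping the structures of the saddle point and of the minima on both sides as B3LYP-D3(BJ)/def2-SVP gave them, the barrier in electronic energy above the separated molecules in the gas phase is 12.4 kcal/mol at B3LYP-D3(BJ)/def2-SVP, 12.9 kcal/mol at PBE0-D3(BJ)/def2-SVP and 16.7 kcal/mol at ωB97X-D/def2-SVP.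

What separates the two ends of the step, the open azide and alkene on one side and the closed ring on the other? The optimised structures carry a -27.4 kcal/mol reaction energy in electronic energy between the separate, relaxed molecules of the two sides at B3LYP-D3(BJ)/def2-SVP in the gas phase. The single points on them give a -34.7 kcal/mol reaction energy in electronic energy between the separate, relaxed molecules of the two sides at PBE0-D3(BJ)/def2-SVP//B3LYP-D3(BJ)/def2-SVP in the gas phase and a -34.7 kcal/mol reaction energy in electronic energy between the separate, relaxed molecules of the two sides at ωB97X-D/def2-SVP//B3LYP-D3(BJ)/def2-SVP in the gas phase.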